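I start with what hangs on the reacting atoms. One diazo compound is `CN(C)C(=O)C=[N+]=[N-]`, the other is `[N-]=[N+]=Cc1ccccc1`, and both add to the same alkyne, `C#CCC`. Drawn with labels, the dimethylcarbamoyl member runs as `CN(C)C(=O)[CH:3]=[N+:8]=[N-:7].CC[C:4]#[CH:9]>>CC[C:4]1=[CH:9][N:7]=[N:8][C@@H:3]1C(=O)N(C)C`. C3 is the diazo carbon, N7 is the end nitrogen and N8 sits between them. C4 carries the ethyl group and C9 carries a hydrogen. The new bonds are C3-C4 and N7-C9. The one change sits on C3, an atom that gains a bond: a dimethylcarbamoyl group in one member, a phenyl group in the other.

The forecaster reasoned that the barrier would depend mostly on how readily the diazo carbon end could donate electron density into the alkyne. The forecaster judged the dimethylcarbamoyl group a weak electron-withdrawing group, and it reasoned that this group would make the diazo compound a poorer donor. The phenyl group was expected to raise the donor orbital and make the carbon end more nucleophilic. The forecaster concluded that the phenyl member would have the lower barrier, and it guessed a figure for the gap.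

The level is ωB97M-V/def2-TZVP//B3LYP-D3(BJ)/def2-SVP in the gas phase, the energies are given in electronic energy and a barrier is counted from the separated molecules, unless something else is named. The blind forecast that the phenyl member would have the lower barrier holds: the barrier in electronic energy above the separated molecules at ωB97M-V/def2-TZVP//B3LYP-D3(BJ)/def2-SVP in the gas phase for the dimethylcarbamoyl member, 21.1 kcal/mol, is higher than that for the phenyl member, 17.1 kcal/mol. On the size of the gap, the blind forecast of 2.0 kcal/mol for the gap by which the phenyl member would lie below the other, both barriers taken in electronic energy above the separated molecules at ωB97M-V/def2-TZVP//B3LYP-D3(BJ)/def2-SVP in the gas phase, came out 2.0 kcal/mol too small, which counts as a hit. Read from the computed barriers, the barrier in electronic energy above the separated molecules at ωB97M-V/def2-TZVP//B3LYP-D3(BJ)/def2-SVP in the gas phase of the dimethylcarbamoyl member lies 4.0 kcal/mol above that of the phenyl member.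

Now the transition states, where the reacting atoms form a ring of five atoms in each member. In the dimethylcarbamoyl member's transition state, the amide carbonyl group is s-trans to the reacting C3-N8 double bond. Charges are IAO charges and bond orders are Wiberg bond orders in the IAO basis, at B3LYP-D3(BJ)/def2-SVP. The changed group stands on C3, and the bond to ask about next is C3-C4, with N7-C9 beside it. The transition state is early in both members. Taking the phenyl member alone, at the transition state of the phenyl member, C3-C4 and N7-C9 are about equally far along.

Then the atom that carries the changed group: the charge on C3 at the transition state of the phenyl member, -0.13 e, is more positive than that at the transition state of the dimethylcarbamoyl member, -0.18 e. The two members are about the same in the mean share of their change in bond order that the two forming bonds have made, the charge on N7, the charge on C4, the charge on C9 and the synchronicity, all at the transition state.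

The products are `CC[C:4]1=[CH:9][N:7]=[N:8][C@@H:3]1C(=O)N(C)C` and `CC[C:4]1=[CH:9][N:7]=[N:8][C@H:3]1c1ccccc1`, with the changed group still on C3. For where the step ends, the reaction energy in electronic energy between the separate, relaxed molecules of the two sides at ωB97M-V/def2-TZVP//B3LYP-D3(BJ)/def2-SVP in the gas phase for the dimethylcarbamoyl member, -50.7 kcal/mol, is higher than that for the phenyl member, -53.0 kcal/mol. One last check on the barriers: the barrier in electronic energy above the separated molecules at B3LYP-D3(BJ)/def2-SVP in the gas phase for the dimethylcarbamoyl member, 16.2 kcal/mol, is higher than that for the phenyl member, 13.6 kcal/mol.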